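Question: for the uncatalysed reaction `[C-:8]#[O+:2].C=[C:3](C(=O)O)[NH:4]C>>C=[C:3](C(=O)O)[C:8](=[O:2])[NH:4]C`, how high is the barrier, how long are the two new bonds at the saddle point, and where between the two sides does the transition state lie?

On seeing the structures, the forecaster thought of a formal insertion of carbon monoxide into a carbon-nitrogen single bond. The drawn structures give the bookkeeping. The reactants are `[C-:8]#[O+:2]` and `C=[C:3](C(=O)O)[NH:4]C`, and the product is the single molecule `C=[C:3](C(=O)O)[C:8](=[O:2])[NH:4]C`. C8-C3 forms, N4-C8 forms and N4-C3 breaks. The three reacting atoms C8, C3 and N4 make up a three-membered ring at the transition state.

The forecaster reasoned that all three bond changes would have to happen in one three-centre arrangement, since no metal or catalyst is present. It reasoned that such a rearrangement should carry a high intrinsic cost. The bond to be broken was thought to be strong and tied into the neighbouring alkene. In the forecaster's view the carbon of carbon monoxide would be a poor partner for a carbon that the nitrogen feeds with electron density. The forecaster thought that the acid group on C3 might help somewhat by drawing density away from that carbon. It reasoned that donation from the nitrogen lone pair into the new bond to C8 would pay for the step in the end. A high barrier was expected all the same.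

For the geometry, the forecaster pictured a tight triangle. C8 was expected to sit closer to N4 than to C3, because the forecaster thought that the nitrogen lone pair would engage the empty orbital on C8 more readily than the carbon would. The forecaster judged that bond making and bond breaking should be about equally advanced, and that the transition state would therefore be central.

Now the calculation, geometry before energy. The triangle at the saddle point has C8-C3 at 1.77 Å and N4-C8 at 1.57 Å and N4-C3 at 1.69 Å at the transition state. For what comes next, bond orders are Wiberg bond orders in the IAO basis and charges are IAO charges, at B3LYP-D3(BJ)/def2-SVP on the data set's geometries. The calculation gives C8-C3 with a bond order of 0.57 at the transition state, N4-C8 with a bond order of 0.83 and N4-C3 with a bond order of 0.65. The carbonyl bond of the incoming partner appears as C8-O2 with a bond order of 1.93. On how far each bond has changed: C8-C3 has made 62% of its change in bond order, N4-C8 has made 67% of its change in bond order, and N4-C3 has made 43% of its change in bond order. By this measure bond making is ahead of bond breaking, where the forecaster had expected the two to be about equally advanced. As an average, the three forming and breaking bonds have made 58% of their change in bond order on average. The atoms of the triangle carry a charge of 0.21 e on C8, a charge of 0.05 e on C3 and a charge of -0.21 e on N4.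

With the geometry in hand the question turns to height, and here energies are given in electronic energy at B3LYP-D3/TZVP in the gas phase, unless something else is named, and a barrier is counted from the separate reactants, each as the data set optimised it on its own. Bond orders and charges are ours, at B3LYP-D3(BJ)/def2-SVP on the geometries of the RGD1 data set; the energies are that set's own, at B3LYP-D3/TZVP; the set assigned the saddle point to this reaction with a trained classifier, and it reports no path followed from it at a DFT level. The calculation gives a barrier in electronic energy at B3LYP-D3/TZVP in the gas phase (above the separate reactants, each as the data set optimised it on its own) that comes to 80.0 kcal/mol. For the balance between the two sides it gives a reaction energy in electronic energy at B3LYP-D3/TZVP in the gas phase (between the molecules of the two sides, each as the data set optimised it on its own) that comes to -22.2 kcal/mol. For the back reaction it gives a reverse barrier of 102.2 kcal/mol in electronic energy at B3LYP-D3/TZVP in the gas phase (above the product as the data set optimised it on its own).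

The verdicts, item by item. On the carbon-carbon distance: the blind forecast of 2.05 Å for C8-C3 at the transition state is 0.28 Å longer than the calculated value. On the nitrogen-carbon distance: the forecast of 1.85 Å for N4-C8 is 0.28 Å longer than the calculated value. On the position of the saddle point: the blind forecast that the transition state would be central holds: this is a central transition state. On the height: the blind forecast of 48.0 kcal/mol for the barrier in electronic energy at B3LYP-D3/TZVP in the gas phase (above the separate reactants, each as the data set optimised it on its own) lies 32.0 kcal/mol under the calculated value.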